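Start with what the drawing allows anyone to read. The reaction as drawn is `C[C:2]#[N+:6][C-:9](F)[CH:1]=[CH2:4]>>C[C:2]1=[N:6][C:9](F)=[CH:1][CH2:4]1`. C2 carries a methyl group and is tied to N6 by a triple bond, and N6 bears the formal positive charge. N6 is bonded to C9, which bears fluorine and the formal negative charge. C9 is joined to C1, and C1 is joined by a double bond to the methylene end, C4. The atoms C2 and C4 stand at the two ends of the chain C2, N6, C9, C1, C4, and fluorine sits at its middle.

As drawn, from left to right, this step is a 1,5-electrocyclisation of a C-vinyl nitrile ylide.

C2-C4 forms. C9-C1 rises to a double bond, C2-N6 drops to a double bond, and C1-C4 drops to a single bond. The product holds a five-membered ring with one nitrogen in it.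

How high is the barrier of this step? A careful reader wants three things settled before accepting any figure. Which energy is meant? Where does the count begin? Which level of theory stands behind it?

The convention comes before the figure: unless something else is named, an energy here is an electronic energy at ωB97M-V/def2-TZVP on geometries from B3LYP-D3(BJ)/def2-SVP in the gas phase, and a barrier is counted from the reactant at its lowest located minimum. On that footing the step has a barrier in electronic energy above the reactant at its lowest located minimum at ωB97M-V/def2-TZVP//B3LYP-D3(BJ)/def2-SVP in the gas phase that comes to 8.7 kcal/mol.

Now the starting point deserves a hard look. One molecule reacts here, so no complex of two partners enters the count. The path of this step nevertheless begins in a minimum of its own, and that minimum is a separate place to start from. Taken from that end, the saddle point presents a barrier in electronic energy above the minimum at the reactant end of the path at ωB97M-V/def2-TZVP//B3LYP-D3(BJ)/def2-SVP in the gas phase that comes to 7.7 kcal/mol.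

What about the method, once the structures are held fixed? Keeping the structures of the saddle point and of the minima on both sides as B3LYP-D3(BJ)/def2-SVP gave them, the barrier in electronic energy above the reactant at its lowest located minimum in the gas phase is 11.6 kcal/mol at B3LYP-D3(BJ)/def2-SVP, 12.2 kcal/mol at B3LYP/6-31G(d), 10.6 kcal/mol at B3LYP-D3(BJ)/6-31G(d), 11.0 kcal/mol at M06-2X/6-311+G(d,p) and 8.7 kcal/mol at ωB97M-V/def2-TZVP.

A list of values still leaves a question open: how large is each step away from the level that supplied the geometries? Going from B3LYP-D3(BJ)/def2-SVP to B3LYP/6-31G(d)//B3LYP-D3(BJ)/def2-SVP, in electronic energy in the gas phase, moves the barrier, counted from the reactant at its lowest located minimum, by 0.6 kcal/mol, which counts as about the same. The next comparison begins at that same place: going from B3LYP-D3(BJ)/def2-SVP to B3LYP-D3(BJ)/6-31G(d)//B3LYP-D3(BJ)/def2-SVP, in electronic energy in the gas phase, moves the barrier, counted from the reactant at its lowest located minimum, by 1.0 kcal/mol, which counts as about the same. A third comparison has that starting place too: going from B3LYP-D3(BJ)/def2-SVP to M06-2X/6-311+G(d,p)//B3LYP-D3(BJ)/def2-SVP, in electronic energy in the gas phase, moves the barrier, counted from the reactant at its lowest located minimum, by 0.6 kcal/mol, which counts as about the same.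

One thing remains to be asked: where does the step lead?

The step has a -46.5 kcal/mol reaction energy in electronic energy between the minima at the two ends of the path at B3LYP-D3(BJ)/def2-SVP in the gas phase. It also has a -54.9 kcal/mol reaction energy in electronic energy between the minima at the two ends of the path at ωB97M-V/def2-TZVP//B3LYP-D3(BJ)/def2-SVP in the gas phase.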